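The bonds to be made and broken in `Cc1cc[nH:6]c(=[S:5])c1.[OH2:9]>>Cc1cc[n:6]c([SH:5])c1.[OH2:9]` are four: H6-O9 and S5-H9 form, H6-N6 and O9-H9 break. On the left of the arrow H6 is bonded to the ring nitrogen N6, and S5 stands on the neighbouring ring carbon with a double bond. On the right N6 carries no hydrogen, and S5 carries the former H9 through a single bond. The oxygen O9 belongs to the water molecule on both sides: it gives H9 to S5 and takes up H6 from N6. The molecule that leaves is again water, now holding H6 in place of H9. As drawn, from left to right, this step is a tautomerisation by a 1,3-proton shift over one relay molecule.

The structures alone leave several matters open. How high is the saddle point between the two ends of this path? From which starting point is that height to be counted, given that two molecules enter the step? And how far does the number move when the same geometries are taken to other levels?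

The level is ωB97M-V/def2-TZVP//B3LYP-D3(BJ)/ma-def2-SVP (with p functions on hydrogen) in a conductor-like polarizable continuum model of water and the energies are given in electronic energy, unless something else is named; a barrier is counted from the separated molecules; the geometries were optimised in that medium too. For the step as drawn, the calculation finds a barrier above the separated molecules, in electronic energy at ωB97M-V/def2-TZVP//B3LYP-D3(BJ)/ma-def2-SVP (with p functions on hydrogen) in a conductor-like polarizable continuum model of water that comes to 14.1 kcal/mol. That count begins with the ring molecule and the water molecule apart from each other. The two can also come together in a complex at the reactant end of the path, and the count can begin there as well. From that complex, the same saddle point carries a barrier above the complex of the two partners, in electronic energy at ωB97M-V/def2-TZVP//B3LYP-D3(BJ)/ma-def2-SVP (with p functions on hydrogen) in a conductor-like polarizable continuum model of water that comes to 19.7 kcal/mol.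

How far apart do the two starting points lie on the level used for the geometries? Counted from the complex of the two partners the barrier in electronic energy at B3LYP-D3(BJ)/ma-def2-SVP (with p functions on hydrogen) in a conductor-like polarizable continuum model of water is 5.9 kcal/mol higher than counted from the separated molecules. One caution: in a basis of this size each partner borrows the other's basis functions once the two are close, which lowers the complex and the transition state by a few kcal/mol against the separated molecules (basis-set superposition).

The next comparison keeps every structure as it is, and only the method that evaluates the energy changes. On the geometries optimised at B3LYP-D3(BJ)/ma-def2-SVP (with p functions on hydrogen), the saddle point's and those of the minima on both sides, the barrier in electronic energy above the separated molecules in a conductor-like polarizable continuum model of water comes to 12.8 kcal/mol at B3LYP-D3(BJ)/ma-def2-SVP (with p functions on hydrogen), 12.8 kcal/mol at B3LYP-D3(BJ)/def2-TZVP, 13.9 kcal/mol at M06-2X/def2-TZVP, 15.5 kcal/mol at ωB97X-D/def2-TZVP and 14.1 kcal/mol at ωB97M-V/def2-TZVP.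

Where does the step lead? Two values describe the energy between the ends of the path. The step shows a 10.5 kcal/mol reaction energy between the minima at the two ends of the path, in electronic energy at B3LYP-D3(BJ)/ma-def2-SVP (with p functions on hydrogen) in a conductor-like polarizable continuum model of water. The step closes with an 8.6 kcal/mol reaction energy between the minima at the two ends of the path, in electronic energy at ωB97M-V/def2-TZVP//B3LYP-D3(BJ)/ma-def2-SVP (with p functions on hydrogen) in a conductor-like polarizable continuum model of water.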